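Every bond stays in place across this step: the urea, the aromatic ring with its chlorine and hydroxyl, the sulfonyl bridge and the cyclobutyl group all keep their connections. We put the molecule on the board: `N(c1ccc(c(c1O)[S:7](=O)(=O)[CH:5]1[CH2:6][CH2:1][N:8]([CH2:3][CH2:4]1)[CH:2]1CCC1)Cl)C(N[C@H]1C(C)=CCC1)=O`. We read the moving part along C6-C1-N8-C3-C4-C5, the piperidine ring itself, closed by the bond from C5 back to C6. The step is a piperidine ring leaving its chair. We mark the cyclobutyl carbon C2 on N8 and the sulfonyl sulfur S7 on C5, at opposite corners of the ring. The chair is the one in which C2 on N8 is axial and S7 on C5 is equatorial. The path starts from this chair, which need not be the lower one. The origin of both energies and geometries is OrbMol v2, a neural network potential.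

The forecaster began from the familiar cost of taking a saturated ring out of its chair, with the all-carbon parent as the yardstick. Swapping a carbon for nitrogen looked likely to trim the torsional cost a little, given shorter bonds to nitrogen, a soft nitrogen pyramid and a hydrogen fewer to eclipse. The forecaster judged the start to be a strained chair, with axial C2 pressing on axial ring hydrogens, and reasoned that twisting would release much of that crowding and pull down both barrier and end energy. The equatorial sulfonyl group seemed likely to settle into a roughly isoclinal place cheaply, apart from a possible small penalty from gauche contacts with C4 and C6. Dipole changes and through-space help from the hydroxyl or urea hydrogens were given little weight. The forecast therefore put the barrier a little below the parent value, with the twist form some way above the start.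

We now follow the ring through the step. The two minima are a chair and a boat-like form. The total pucker of the ring moves from 0.56 Å through 0.53 Å at the saddle to 0.69 Å. The sum of the three bond angles at N8 goes from about 335° in the chair to 338° in the transition state and to about 335° in the boat-like form. The scale is gas-phase electronic energy, from the starting form. The ring pays a climb of 7.7 kcal/mol to the saddle point. One initial conformer underlies the barrier. The guess of 8.5 kcal/mol for the barrier proved 0.8 kcal/mol too high. The second minimum sits 4.4 kcal/mol above the first. For end minus start the forecast stood at 3.5 kcal/mol, 0.9 kcal/mol too low. The step stops before the opposite chair, which was left out. We also write down a return barrier of 3.3 kcal/mol. The potential approximates ωB97M-V with def2-TZVPD.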